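`O=[C:2]=[CH:5]Cl.c1csc([CH:7]=[O:1])c1`

A chlorine atom and a hydrogen sit on C5 of the ketene, and a hydrogen and a thiophene ring sit on C7 of the aldehyde, in the reaction as drawn: `O=[C:2]=[CH:5]Cl.c1csc([CH:7]=[O:1])c1>>O=[C:2]1[C@@H:5](Cl)[C@H:7](c2cccs2)[O:1]1`. The step drawn here, read from left to right, is a [2+2] cycloaddition of a ketene with a carbonyl compound to a beta-lactone. The ketene, `O=[C:2]=[CH:5]Cl`, is chloroketene: its central carbon, C2, bears a doubly bonded oxygen and is doubly bonded to C5. The aldehyde, `[O:1]=[CH:7]c1cccs1`, has C7 doubly bonded to O1, and its thiophene ring is attached through the carbon next to the sulfur atom. The product, `O=[C:2]1[O:1][C@@H:7](c2cccs2)[C@@H:5]1Cl`, is a lactone with a four-membered ring of three carbons and one oxygen. Two bonds are new on the product side. C5-C7 forms between the chlorine-bearing ketene carbon and the aldehyde carbon. C2-O1 closes the ring, joining the central ketene carbon to the aldehyde oxygen. C5-C2 drops to a single bond, and C7-O1 drops to a single bond. The chlorine ends on a ring carbon next to the carbonyl carbon C2, and the thiophene ring ends on a ring carbon next to the ring oxygen O1. Both C5 and C7 are stereocentres in the product, each drawn with a defined configuration.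

Both levels are run on one set of geometries, from B3LYP-D3(BJ)/def2-SVP; a reaction energy is the difference between the separate, relaxed molecules of the two sides; all energies are electronic energies in the gas phase. The reaction energy of this step is -26.1 kcal/mol at B3LYP/def2-SVP, -31.4 kcal/mol at B3LYP-D3(BJ)/def2-SVP: a shift of -5.3 kcal/mol. In this class, with 383 steps counted, the median shift is -5.6 kcal/mol and eight of ten fall between -7.2 kcal/mol and -4.3 kcal/mol; this step is among those counted and lies inside that span. For a further step in this class, the reaction energy at B3LYP-D3(BJ)/def2-SVP is estimated as the one at B3LYP/def2-SVP less 5.6 kcal/mol, allowing 1.6 kcal/mol (how far that span reaches from its median); such a margin covers the move from one level to the other and says nothing of the error left at the second. For this step the rule yields -26.1 kcal/mol less 5.6 kcal/mol, that is -31.7 kcal/mol; the value computed at B3LYP-D3(BJ)/def2-SVP is -31.4 kcal/mol; the difference, 0.3 kcal/mol, is inside the margin.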